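What could the forecaster see in this case, and what could it not? It was given the structures of the two molecules, the bonds that change, the level of theory, the medium and the questions to answer; it saw no number from the calculation.

The step as drawn is `CCC(=O)[N-:3][N+:6](C)=[CH2:8].O=C(C(F)(F)F)[CH:5]=[CH2:9]>>CCC(=O)[N:3]1[N:6](C)[CH2:8][C@H:5](C(=O)C(F)(F)F)[CH2:9]1`. As drawn, from left to right, this step is a 1,3-dipolar cycloaddition of an azomethine imine to an alkene. Partner A is `[CH2:8]=[N+:6](C)[N-:3]C(=O)CC`, which bears N3, N6 and C8, and partner B is `[CH2:9]=[CH:5]C(=O)C(F)(F)F`, which bears C5 and C9. In partner A, N3 carries the propanoyl group and the formal negative charge, N6 carries the methyl group and the formal positive charge, and C8 is a methylene end doubly bonded to N6. In partner B, C5 bears the trifluoroacetyl group and is doubly bonded to the terminal methylene carbon C9. Two bonds form, C8-C5 and N3-C9, and the bonds C8-N6 and C5-C9 each drop to a single bond. The ring in the drawn product has five members.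

From these structures the forecaster reasoned that the trifluoromethyl ketone would drain electron density from the alkene. It expected the largest lobe of the empty orbital to lie on C9. The forecaster judged N3 to be the electron-rich end of the dipole, and it thought the propanoyl group would only temper that. The main interaction should therefore be N3 reaching toward C9. The forecaster expected a short N3-C9 distance at the transition state, and it expected a long C8-C5 distance at the substituted alkene carbon. The forecaster thought the match between the filled orbital of the dipole and the electron-poor alkene would fix the height of the barrier. The forecaster concluded that the ring would still be open at the transition state and that both fragments would be only slightly distorted, which would make the transition state early.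

Now to the calculation. Here the level is ωB97X-D/def2-TZVP//B3LYP-D3(BJ)/def2-SVP in the gas phase, energies are told in electronic energy and a barrier is measured from the separated molecules, save where something else is named. For this step the calculation gives a 2.6 kcal/mol barrier in electronic energy above the separated molecules at ωB97X-D/def2-TZVP//B3LYP-D3(BJ)/def2-SVP in the gas phase. The blind forecast of 10.5 kcal/mol for the barrier in electronic energy above the separated molecules at ωB97X-D/def2-TZVP//B3LYP-D3(BJ)/def2-SVP in the gas phase was 7.9 kcal/mol too high. Over the whole step the computed profile shows a -47.3 kcal/mol reaction energy in electronic energy between the separate, relaxed molecules of the two sides at ωB97X-D/def2-TZVP//B3LYP-D3(BJ)/def2-SVP in the gas phase.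

The frontier orbitals of the separate partners include the HOMO of partner A at -6.0 eV at B3LYP-D3(BJ)/def2-SVP and the LUMO of partner B at -2.7 eV at B3LYP-D3(BJ)/def2-SVP. The gap from the HOMO of partner B to the LUMO of partner A at B3LYP-D3(BJ)/def2-SVP, 6.2 eV, is larger than the gap from the HOMO of partner A to the LUMO of partner B at B3LYP-D3(BJ)/def2-SVP, 3.4 eV.

The geometry of the saddle point comes next. The optimised structure has C8-C5 at 2.63 Å at the transition state. The forecast of 2.42 Å for C8-C5 was 0.21 Å too short. The path then ends with C8-C5 at 1.57 Å at the product end of the path. The other forming bond appears with N3-C9 at 2.10 Å at the transition state. The forecast of 2.06 Å for N3-C9 was 0.04 Å too short, which counts as a hit. Its path ends with N3-C9 at 1.47 Å at the product end of the path.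

Bond orders give a second view of the same structure. By bond order is meant the Wiberg bond order in the IAO basis, by charge the IAO charge, at B3LYP-D3(BJ)/def2-SVP. The saddle point carries a C8-C5 bond order of 0.15 at the transition state and an N3-C9 bond order of 0.36. For the bonds drawn double in the reactants, the same structure has a C8-N6 bond order of 1.56 and a C5-C9 bond order of 1.50.

Then the charges. Between the two partners, partner A has given up 0.20 e of charge at the transition state, and partner B has taken up 0.20 e of charge at the transition state. Atom by atom, the calculation shows N3 with a charge of -0.37 e at the reactant end of the path and N3 with a charge of -0.29 e at the transition state. Partner B contributes C5 with a charge of -0.24 e at the reactant end of the path and C5 with a charge of -0.28 e at the transition state.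

The remaining question is the position of the saddle point along the path. Here C8-C5 has made 14% of its change in bond order, and N3-C9 has made 31% of its change in bond order. On average the two forming bonds stand at 22% of their change in bond order. The blind forecast that the transition state would be early holds: the transition state is early.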